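What can be read off the drawings before any energy is asked for? In `CC[C:8](C)=[N+:3]=[N-:6]` the carbon C8 carries an ethyl and a methyl group and is joined to N3, which is joined to the terminal N6. In `[CH:9]#[C:2]c1cccs1` the carbon C2 bears a thienyl ring, and C9 bears only a hydrogen. In the product `CC[C@@:8]1(C)[N:3]=[N:6][CH:9]=[C:2]1c1cccs1` C8-C2 forms and N6-C9 forms, so a ring of five atoms closes, with C8 as a carbon that has four carbon or nitrogen neighbours.

How high should the climb be? The forecaster reasoned that the two alkyl groups on C8 would make the diazo carbon a better nucleophile. It reasoned that the same groups would also make the approach to the substituted C2 harder. The thienyl ring was expected to help the alkyne somewhat, so the forecaster judged the alkyne to be only mildly activated. For the reaction energy, the forecaster argued that pi bonds would be traded for two sigma bonds, and that the product could keep some conjugation with the thienyl ring.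

An energy needs a convention: unless something else is named, an energy here is an electronic energy at ωB97M-V/def2-TZVP on geometries from B3LYP-D3(BJ)/def2-SVP in the gas phase, and a barrier is counted from the separated molecules. With that fixed, the saddle point shows a barrier in electronic energy above the separated molecules at ωB97M-V/def2-TZVP//B3LYP-D3(BJ)/def2-SVP in the gas phase that comes to 10.7 kcal/mol. On the height of the climb, the blind forecast of 15.0 kcal/mol for the barrier in electronic energy above the separated molecules at ωB97M-V/def2-TZVP//B3LYP-D3(BJ)/def2-SVP in the gas phase lies 4.3 kcal/mol over the calculated value. The two sides of the equation are linked by a -61.4 kcal/mol reaction energy in electronic energy between the separate, relaxed molecules of the two sides at ωB97M-V/def2-TZVP//B3LYP-D3(BJ)/def2-SVP in the gas phase. The blind forecast of -42.0 kcal/mol for the reaction energy in electronic energy between the separate, relaxed molecules of the two sides at ωB97M-V/def2-TZVP//B3LYP-D3(BJ)/def2-SVP in the gas phase lies 19.4 kcal/mol over the calculated value.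

Which kind of energy is meant? As for the vibrations at rest, going from electronic energy to electronic energy with zero-point energy at B3LYP-D3(BJ)/def2-SVP in the gas phase moves the barrier, counted from the separated molecules, by 1.0 kcal/mol, which counts as about the same. One kind further, going from electronic energy to enthalpy at B3LYP-D3(BJ)/def2-SVP in the gas phase moves the barrier, counted from the separated molecules, by 0.4 kcal/mol, which counts as about the same. Free energy is another matter: going from electronic energy to free energy (harmonic, 1 atm) at B3LYP-D3(BJ)/def2-SVP in the gas phase raises the barrier, counted from the separated molecules, by 14.4 kcal/mol. How are the softest vibrations to be handled? In the treatment after Grimme, the entropy of each vibration lies between that of a harmonic oscillator and that of a free rotor, closer to the rotor the softer the vibration, while zero-point energy and enthalpy stay harmonic. Treated so, the same saddle point has a barrier in free energy (low modes after Grimme, 1 atm) above the separated molecules at ωB97M-V/def2-TZVP//B3LYP-D3(BJ)/def2-SVP in the gas phase that comes to 25.7 kcal/mol. With the standard state changed as well, one finds a barrier in free energy (low modes after Grimme, 1 M) above the separated molecules at ωB97M-V/def2-TZVP//B3LYP-D3(BJ)/def2-SVP in the gas phase that comes to 23.8 kcal/mol.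

From where is the count taken? The two partners can form a complex, and from that zero the calculation gives a barrier in electronic energy above the complex of the two partners at ωB97M-V/def2-TZVP//B3LYP-D3(BJ)/def2-SVP in the gas phase that comes to 16.5 kcal/mol.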